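`C[CH:1]=[C:5]=O.FC(F)[CH:4]=[O:2]>>C[C@@H:1]1[C:5](=O)[O:2][C@@H:4]1C(F)F`

`O=[C:5]=[CH:1]F.FC(F)[CH:4]=[O:2]>>O=[C:5]1[C@H:1](F)[C@H:4](C(F)F)[O:2]1`

Taken from left to right as drawn, each of the two reactions is a [2+2] cycloaddition of a ketene with a carbonyl compound to a beta-lactone.

The methyl member and the fluoro member share one partner on the left-hand side: a carbonyl compound with C4 double-bonded to O2, and with a hydrogen and a difluoromethyl group on C4. Beside it stands the ketene, in which C1 is double-bonded to C5 and C5 is double-bonded to an outer oxygen. The right-hand side of each member is one molecule, a four-membered ring of C1, C5, O2 and C4. Two new bonds appear there: C1-C4 forms and C5-O2 forms. No bond is gone altogether: C1-C5 drops to a single bond, and C4-O2 drops to a single bond. The changed group stands on C1: a methyl group in the methyl member, a fluorine atom in the fluoro member. On each side it is attached directly to C1, an atom whose bonds change: a ketene carbon on the left-hand side, a ring carbon on the right-hand side.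

A difference of 1.0 kcal/mol or less is too close to call; above that, the lower reaction energy is the more negative or less positive one; the reaction energies compared come from the single level B3LYP-D3(BJ)/def2-SVP, for the gas phase; either member's reaction energy is a difference between the separate, relaxed molecules of the two sides: right-hand side less left-hand side; reactants and products keep the structures optimised at B3LYP-D3(BJ)/def2-SVP, where their harmonic frequencies are computed as well; in the zero-point-corrected energy each molecule's electronic energy is raised by the zero-point energy of its harmonic vibrations.

In electronic energy the reaction energy of the methyl member is -39.1 kcal/mol and that of the fluoro member -47.6 kcal/mol; the two differ by 8.5 kcal/mol, with the fluoro member the lower.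

The reaction energies in the zero-point-corrected energy are -33.9 kcal/mol (the methyl member) and -42.6 kcal/mol (the fluoro member), so that the fluoro member lies 8.7 kcal/mol lower.

The difference, the fluoro member's reaction energy less the methyl member's, is what a formal exchange would cost or give: the fluoro member's reaction forwards together with the methyl member's backwards.

The shifts from electronic energy to the zero-point-corrected energy are +5.2 kcal/mol (the methyl member) and +5.0 kcal/mol (the fluoro member); with its sign, the difference is -8.5 kcal/mol before and -8.7 kcal/mol after the change, 0.2 kcal/mol apart.

From 357 reactions of this class 461 pairs were formed and counted: the median sizes are 4.8 kcal/mol for the shift of a reaction energy and 0.2 kcal/mol for the change of a difference; in eight pairs out of ten the change stays at 0.4 kcal/mol or less; a lower member can be named in electronic energy in 393 pairs: in the zero-point-corrected energy the same member is lower in 388, the other in none, and the call is too close in 5; this pair was itself counted for the class.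

For a pair of the class that was not counted, no correction is applied: the difference in electronic energy is taken over in the zero-point-corrected energy, and eight times out of ten that misses by 0.4 kcal/mol or less; in 388 of the 393 ranked pairs the lower member stays the same; one reaction energy alone shifts by 4.8 kcal/mol in the median, at least double the 0.2 kcal/mol of a difference; what is measured is the change of the kind of energy, not the error of the harmonic treatment.

The rule, applied to this pair, misses by 0.2 kcal/mol, within the 0.4 kcal/mol allowed; and the fluoro member keeps the lower reaction energy from electronic energy to the zero-point-corrected energy.

How often such an estimate holds was counted on some computed cases of the class; for further cases it may hold less often.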